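Question: for the rearrangement `C[C:2](=O)[C:5](N)(N)C[C:4](N)=[O:3]>>C[C:2](=O)[O:3][C@:4]1(N)C[C:5]1(N)N`, how high is the barrier, and how long are C5-C4, C2-O3 and C5-C2 at the transition state? The convention for the answer is this: unless something else is named, an energy here is an electronic energy at B3LYP-D3/TZVP in the gas phase, and a barrier is counted from the reactant as the data set optimised it on its own. The RGD1 data set reports no path followed from this saddle point at a DFT level; it assigned the saddle point to this reaction with a trained classifier; the energies, at B3LYP-D3/TZVP, are the set's own, and the bond orders and charges are ours, at B3LYP-D3(BJ)/def2-SVP on the set's geometries.

Begin with the drawn structures. The reactant `C[C:2](=O)[C:5](N)(N)C[C:4](N)=[O:3]` is an open chain. The acetyl carbon C2 is bonded to C5, which bears two amino groups. A methylene group joins C5 to the amide carbon C4, and C4 bears an amino group and the double-bonded oxygen O3. The product `C[C:2](=O)[O:3][C@:4]1(N)C[C:5]1(N)N` holds a three-membered ring made of C4, the methylene carbon and C5. In it the acetyl group hangs on O3 as an ester, and O3 is singly bonded to C4.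

Setting the two drawings side by side gives the bonds that change. C5-C4 forms and closes the small ring. C2-O3 forms. C5-C2 breaks. The double bond C4-O3 drops to a single bond. The four reacting atoms C2, O3, C4 and C5 make a ring of four atoms at the saddle point, so the acetyl group is handed from carbon to oxygen across this ring.

What would one say about the height of the barrier from the structures alone? The forecaster reasoned that the two amino groups on C5 would stabilise whatever character develops there as the acetyl group leaves. It reasoned that they would also make C5 nucleophilic enough to attack C4. The forecaster thought that the amide nitrogen would make O3 a fair nucleophile toward C2, but that the delocalisation of the amide would have to be given up as C4 turns tetrahedral. It expected a further cost from closing a three-membered ring, and it expected no help from the medium. The forecaster concluded that the barrier should lie above that of an ordinary acyl transfer and below that of a plain homolysis.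

For this step the calculation gives a barrier of 77.3 kcal/mol in electronic energy at B3LYP-D3/TZVP in the gas phase (above the reactant as the data set optimised it on its own). On the height: the blind forecast of 52.0 kcal/mol for the barrier in electronic energy at B3LYP-D3/TZVP in the gas phase (above the reactant as the data set optimised it on its own) lies 25.3 kcal/mol under the calculated value. The two sides differ by a 31.0 kcal/mol reaction energy in electronic energy at B3LYP-D3/TZVP in the gas phase (between the molecules of the two sides, each as the data set optimised it on its own). For the way back the calculation gives a reverse barrier in electronic energy at B3LYP-D3/TZVP in the gas phase (above the product as the data set optimised it on its own) that comes to 46.3 kcal/mol.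

Next comes the geometry. The forecaster reasoned that attack of oxygen on a ketone carbon should be the easiest of the three events, so the new carbon-oxygen bond should be the more developed of the two forming bonds. It expected the new carbon-carbon bond to be only partly made, with the small ring not closed.

The saddle point found by the calculation shows lengths of 2.07 Å for C5-C4 and 1.52 Å for C2-O3 and 2.41 Å for C5-C2 at the transition state. On the ring-closing bond: the forecast of 2.05 Å for C5-C4 is 0.02 Å shorter than the calculated value and counts as a hit. On the bond to oxygen: the forecast of 1.85 Å for C2-O3 is 0.33 Å longer than the calculated value.

How far has each bond changed in this one picture? A word on the quantities used: the charges are IAO charges and the bond orders are of Wiberg's kind, in the IAO basis, at B3LYP-D3(BJ)/def2-SVP on the data set's geometries. On the two forming bonds: C5-C4 has made 34% of its change in bond order at the transition state, and C2-O3 has made 67% of its change in bond order. For the breaking bond, C5-C2 has made 74% of its change in bond order. The former double bond appears as C4-O3 with a bond order of 1.05. Over the whole set, on average the three forming and breaking bonds stand at 58% of their change in bond order, and this is a central transition state.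

Answer: a barrier of 77.3 kcal/mol in electronic energy at B3LYP-D3/TZVP in the gas phase (above the reactant as the data set optimised it on its own); C5-C4 at 2.07 Å and C2-O3 at 1.52 Å and C5-C2 at 2.41 Å at the transition state.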